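`C[C:2](C)=[S+:8][O-:7].O=C/[CH:3]=[CH:9]/C(F)(F)F`

C2-C9 and O7-C3 are the bonds to form, and C2-S8 and C9-C3 each drops to a single bond, in the step `C[C:2](C)=[S+:8][O-:7].O=C/[CH:3]=[CH:9]/C(F)(F)F>>C[C:2]1(C)[S:8][O:7][C@H:3](C=O)[C@H:9]1C(F)(F)F`.

The step drawn here, read from left to right, is a 1,3-dipolar cycloaddition of a sulfine (a thiocarbonyl oxide) to an alkene.

What is the dipole? In the sulfine, C2 carries two methyl groups and a double bond to S8. S8 bears the formal positive charge and is joined to O7, which bears the formal negative charge.

What does it meet? The partner is an alkene with a double bond between C3 and C9 and one hydrogen on each of these carbons. C3 bears the formyl group and C9 the trifluoromethyl group, and the two groups stand trans across the double bond.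

Is any bond gone altogether? No atom leaves its partner: each bond of the left side still joins the same two atoms on the right.

What stands on the product side? There is one neutral molecule, with a saturated five-membered ring of three carbons, one sulfur and one oxygen. The path round the ring runs C2, S8, O7, C3, C9. Each of C3 and C9 is a stereocentre, with its configuration drawn.

The comparison is of electronic energies in the gas phase; each reaction energy is taken between the separate, relaxed molecules of the two sides; one set of geometries, optimised at B3LYP-D3(BJ)/def2-SVP, serves both levels.

This step's reaction energy reads -38.7 kcal/mol at B3LYP-D3(BJ)/def2-SVP and -18.8 kcal/mol at B3LYP-D3(BJ)/def2-TZVP, a shift of +19.9 kcal/mol.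

Among the 512 steps counted for this class, the same change of level shifts the reaction energy by +18.3 kcal/mol in the median, by +17.3 kcal/mol to +19.8 kcal/mol in eight of ten; among those counted, this step lies over that span.

As to a further step of the class, add 18.3 kcal/mol to the value at B3LYP-D3(BJ)/def2-SVP, and the result estimates that step's reaction energy at B3LYP-D3(BJ)/def2-TZVP, allowing 1.5 kcal/mol (how far that span reaches from its median); that margin is on the change of level alone.

Applied to this step, the rule turns -38.7 kcal/mol into -20.4 kcal/mol (plus 18.3 kcal/mol); the value computed at B3LYP-D3(BJ)/def2-TZVP is -18.8 kcal/mol; the difference, 1.6 kcal/mol, is outside the margin. B3LYP-D3(BJ)/def2-TZVP puts this step's reaction energy too high: on the same geometries ωB97M-V/def2-TZVP gives -31.4 kcal/mol.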